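`C[C:6](C)=[CH2:7].C[C:1](N)=[O:2]`

Isobutene carries two methyl groups on C6 and two hydrogens on C7, and acetamide carries a methyl group and an amino group on C1, the carbon doubly bonded to O2: `C[C:6](C)=[CH2:7].C[C:1](N)=[O:2]>>C[C@@:1]1(N)[O:2][C:6](C)(C)[CH2:7]1`. What changes in this step is this: a carbon-carbon bond forms, a carbon-oxygen bond forms, a carbon-carbon double bond becomes a single bond and a carbon-oxygen double bond becomes a single bond; the class of this step holds steps that start from two molecules, taken from a public data set and computed anew, that share one pattern of such changes with it. In the steps of one class the same bonds change and the same ones share an atom; the members have at most 10 non-hydrogen atoms.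

Which atoms of the two molecules pair up? The new bond C1-C7 joins the methylene end of isobutene to the carbonyl carbon of acetamide. The new bond O2-C6 joins the carbonyl oxygen to the alkene carbon with the methyl groups. Two bonds form in all.

What becomes of the two double bonds? C6-C7 drops to a single bond, and C1-O2 drops to a single bond.

What do the reacting atoms make at the saddle point? C1, O2, C6 and C7 form a ring of four atoms there.

What is new in the product? It is an oxetane, `C[C@@:1]1(N)[O:2][C:6](C)(C)[CH2:7]1`, whose oxygen is O2. C1 now bears a methyl group, an amino group, O2 and C7, and it is drawn as a stereocentre. C6 now bears its two methyl groups, O2 and C7.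

Barriers from the separated molecules, in electronic energy, in the gas phase, on geometries optimised at B3LYP-D3(BJ)/def2-SVP. 57.2 kcal/mol at M06-2X/def2-TZVP, 55.8 kcal/mol at ωB97M-V/def2-TZVP: this step's barrier moves by -1.4 kcal/mol between the two. Among the 193 steps of its class computed alike the median move is -1.5 kcal/mol; between -2.3 kcal/mol and -0.9 kcal/mol lie eight of ten: this step lies inside that span. What carries over to a next step computed alike is the barrier at M06-2X/def2-TZVP plus the class's median, with an allowance of 0.8 kcal/mol, as an estimate of the barrier at ωB97M-V/def2-TZVP: of the steps counted, eight of ten or more bear that out. If nothing is added, this step's barrier at M06-2X/def2-TZVP is 1.4 kcal/mol off the one at ωB97M-V/def2-TZVP; with the median added the sum reads 55.7 kcal/mol and misses by 0.1 kcal/mol: within the allowance. This step is one of the 193 steps counted.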